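`C[C:6](C)=[N+:9](c1ccccc1F)[BH3-:3]`

Which of H3-C6 and B3-H3 is made and which is broken in `C[C:6](C)=[N+:9](c1ccccc1F)[BH3-:3]>>C[CH:6](C)[N:9](c1ccccc1F)[BH2:3]`?

The step drawn here, read from left to right, is a hydride shift from boron to carbon in the Lewis adduct of a borane and an imine. The step starts from the Lewis adduct of the borane and the imine, and the B-N bond stays; the saddle point and the path are computed here for that adduct alone, in the gas phase.

What is the molecule on the left? It is an adduct with two formal charges that cancel: plus on N9, minus on B3. C6-N9 is drawn as a double bond, an iminium unit. B3 carries three hydrogens, and H3 is one of them.

What is the molecule on the right? It is a neutral aminoborane, with no formal charge on any atom. B3 carries two hydrogens and is three-coordinate as drawn. N9 is an amine nitrogen with three single bonds, and C6 is a saturated carbon.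

Which bonds differ between the two drawings? H3-C6 is the new bond, with the former H3 attached to C6 on the right. B3-H3 is lost. C6-N9 drops to a single bond.

What sits at the reacting atoms? Two methyl groups stand on C6, and C6 carries no hydrogen on the left. On the right, those methyl groups and H3 make C6 the centre of an isopropyl group on N9. An ortho-fluorophenyl ring stands on N9, with the fluorine on the ring carbon next to the one bonded to N9.

In this class one molecule becomes another; the level is B3LYP-D3(BJ)/def2-SVP in the gas phase, for geometries and harmonic frequencies too; the two reaction energies told here are taken between the reactant and the product, each at its lowest located minimum, as the product side's energy less the reactant side's. The correction of this step is +2.8 kcal/mol: its reaction energy is -24.4 kcal/mol in electronic energy and -21.6 kcal/mol with zero-point energy. Every vibration keeps some energy even at absolute zero, its zero-point energy; no molecule is gained or lost here, so the correction reflects stiffer or softer vibrations, not more or fewer of them. Across all classes, over 14,077 computed steps in which one molecule becomes another (none larger than 26 non-hydrogen atoms), the median correction is 0.0 kcal/mol, four in five from -0.9 kcal/mol to +1.8 kcal/mol; without a class to go by, the estimate is the electronic reaction energy itself, give or take 1.8 kcal/mol. In this class by itself 90 steps are counted: a median correction of +1.8 kcal/mol, with four in five from +1.1 kcal/mol to +2.8 kcal/mol; this step's own correction lies at the upper end of that range. To estimate the reaction energy with zero-point energy of a further step of this class, add 1.8 kcal/mol to its electronic reaction energy and allow 1.0 kcal/mol (how far that range reaches from its median); neither margin says how accurate a reaction energy is at this level: each measures the spread of the correction. Here the rule by the count of molecules leaves -24.4 kcal/mol as it stands, and the calculation gives -21.6 kcal/mol: a gap of 2.8 kcal/mol, outside that rule's margin of 1.8 kcal/mol. By the class's rule the estimate is -24.4 kcal/mol plus 1.8 kcal/mol, or -22.6 kcal/mol: a gap of 1.0 kcal/mol to the computed -21.6 kcal/mol, inside that rule's margin of 1.0 kcal/mol; on this step the class's rule is the closer of the two.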